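`CN(C)C(=O)[C:9](/[CH:8]=[N:5]/C)=[N+:7]=[N-:6]`

Study notes on the drawn groups: the dimethylamide group hangs on C9, hydrogen sits on C8 and a methyl group sits on N5, in `CN(C)C(=O)[C:9](/[CH:8]=[N:5]/C)=[N+:7]=[N-:6]>>CN(C)C(=O)[c:9]1[cH:8][n:5](C)[n:6][n:7]1`. The step drawn here, read from left to right, is a ring closure of an alpha-diazoimine to a 1,2,3-triazole. On the left stands an open-chain molecule with no ring in it. C9 is the diazo carbon: it carries N7, and N7 carries the terminal N6, with a formal plus on N7 and a formal minus on N6. C9 is also joined by a single bond to C8, the imine carbon, and C8 is double-bonded to N5. On the right stands a neutral triazole with no formal charges. Both sides hold the same set of atoms. The ring of the product has five members. Its atoms run C9, C8, N5, N6, N7 and back to C9. The new bond is N5-N6, which closes the ring between the imine nitrogen and the terminal diazo nitrogen. No bond breaks in the drawing. C8-C9 rises to a double bond, and N5-C8 and C9-N7 each drop to a single bond. N5 ends up with three neighbours, and N6 with two in place of one. Reaction energies are differences between the reactant and the product, each at its lowest located minimum; one set of geometries, optimised at B3LYP-D3(BJ)/def2-SVP, serves both levels; the comparison is of electronic energies in the gas phase. The reaction energy of this step is -23.4 kcal/mol at B3LYP-D3(BJ)/def2-SVP, -20.0 kcal/mol at B3LYP-D3(BJ)/def2-TZVP: a shift of +3.4 kcal/mol. In this class, with 92 steps counted, shifts run from +1.9 kcal/mol to +2.8 kcal/mol in eight cases of ten, with a median of +2.3 kcal/mol; this step, one of those counted, lies over that span. With a further step of this class in hand, the reaction energy at B3LYP-D3(BJ)/def2-TZVP is estimated as the one at B3LYP-D3(BJ)/def2-SVP plus 2.3 kcal/mol, give or take 0.5 kcal/mol, as far as that span reaches from the median; such a margin covers the move from one level to the other and says nothing of the error left at the second. Applied to this step, the rule turns -23.4 kcal/mol into -21.1 kcal/mol (plus 2.3 kcal/mol); the calculation at B3LYP-D3(BJ)/def2-TZVP has -20.0 kcal/mol; the two values lie 1.1 kcal/mol apart, outside the margin.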